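One group separates the two reactions: a trifluoromethyl group in one member and a trifluoromethoxy group in the other, on the same ring carbon. The trifluoromethyl member runs `FC(F)(F)c1cc2[c:9]([C:2](=[O:1])[O-:3])[n:8][o:5][c:7]2cc1Cl>>[O:1]=[C:2]=[O:3].FC(F)(F)c1cc([C:9]#[N:8])[c:7]([O-:5])cc1Cl`, and the trifluoromethoxy member starts from `O=C([O-])c1noc2cc(Cl)c(OC(F)(F)F)cc12`.

What has to happen in this step? Two bonds break. C2-C9 joins the carboxylate carbon to the five-membered ring, and its loss releases carbon dioxide. N8-O5 lies inside that ring, and its loss opens the ring. The product keeps a cyano group made of C9 and N8, and the negative charge now stands on O5, attached to C7.

Where does the varied group sit? It gains and loses no bond itself. Its ring carbon is bonded to no reacting atom and stands opposite C7 in the six-membered ring, with the chlorine on the neighbouring carbon. Does a group in that position alter the height of the barrier? Does it alter how far each breaking bond has come at the transition state? Does it alter where the step ends?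

The barrier comes first. For the energies, read every energy as electronic energy at ωB97M-V/def2-TZVP on geometries from B3LYP-D3(BJ)/ma-def2-SVP (with p functions on hydrogen) in a conductor-like polarizable continuum model of acetonitrile unless the sentence names something else, and every barrier as measured from the reactant at its lowest located minimum; the geometries were optimised in that medium too. With the one group exchanged, going from the trifluoromethoxy member to the trifluoromethyl member lowers the barrier in electronic energy above the reactant at its lowest located minimum at ωB97M-V/def2-TZVP//B3LYP-D3(BJ)/ma-def2-SVP (with p functions on hydrogen) in a conductor-like polarizable continuum model of acetonitrile by 1.6 kcal/mol, from 26.7 kcal/mol to 25.1 kcal/mol.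

Now the transition states. The varied group faces C7, and C7 carries O5. The bond to ask about next is N8-O5, and then C2-C9. On bond changes, the bond orders are of Wiberg's kind, in the IAO basis, at B3LYP-D3(BJ)/ma-def2-SVP (with p functions on hydrogen). Which of the two breaking bonds has moved further in each member? At the transition state of the trifluoromethoxy member, C2-C9 is less advanced than N8-O5, and at the transition state of the trifluoromethyl member, C2-C9 is less advanced than N8-O5.

How long are these two bonds, and how evenly do they change? The two members are about the same in the C2-C9 distance, the N8-O5 distance, the mean share of their change in bond order that the two breaking bonds have made and the synchronicity, all at the transition state.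

Where on the path does the saddle point stand? In the calculation, the transition state is central in both members.

Where does the step end? Each member gives carbon dioxide and its own ring-opened anion, and for these separated products the reaction energy in electronic energy between the separate, relaxed molecules of the two sides at ωB97M-V/def2-TZVP//B3LYP-D3(BJ)/ma-def2-SVP (with p functions on hydrogen) in a conductor-like polarizable continuum model of acetonitrile for the trifluoromethoxy member, -26.0 kcal/mol, is higher than that for the trifluoromethyl member, -28.7 kcal/mol.

The two barriers can also be set side by side on the geometries' own method: the barrier in electronic energy above the reactant at its lowest located minimum at B3LYP-D3(BJ)/ma-def2-SVP (with p functions on hydrogen) in a conductor-like polarizable continuum model of acetonitrile for the trifluoromethoxy member, 18.8 kcal/mol, is higher than that for the trifluoromethyl member, 17.2 kcal/mol.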